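On the board we have `COC(=O)[N-:8][N+:5](C)=[CH2:3].C[C:2](C=O)=[CH2:9]>>COC(=O)[N:8]1[N:5](C)[CH2:3][CH2:9][C@:2]1(C)C=O`. Reading the left side, N8 carries the ester group and is bonded to N5. N5 carries a methyl group and is double-bonded to the methylene end C3. In the other molecule, C2 carries a methyl group and the formyl group, and it is double-bonded to the bare methylene C9. We need C3-C9 and N8-C2 to form, while C3-N5 and C9-C2 each drop to a single bond. The product is a five-membered ring.

As drawn, from left to right, this step is a 1,3-dipolar cycloaddition of an azomethine imine to an alkene.

What can we say before any calculation? The forecaster reasoned that trading two pi bonds for two sigma bonds should make the step strongly downhill. It argued that the ester group on N8 would lose conjugation with the anionic nitrogen, and that the formyl group on C2 would lose conjugation with the alkene. It expected the fully substituted C2 beside the ester-bearing nitrogen to cost further energy. The forecaster concluded that these losses would trim the gain.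

For the climb, the forecaster pictured C3 as electron-rich and C9 as electron-poor, but it was mistaken about C3, since the electron-rich end of an azomethine imine is the terminal nitrogen, here N8. It reasoned that this supposed electronic match should keep the barrier down. The forecaster expected a cost from bringing N8 with its ester group toward a carbon already carrying methyl and formyl. It judged that the barrier would come from balancing the two.

Let us turn to the calculation. Here the level is ωB97M-V/def2-TZVP//B3LYP-D3(BJ)/def2-SVP in the gas phase, energies are told in electronic energy and a barrier is measured from the separated molecules, save where something else is named. The transition state computed for this step is the exo one. The saddle point stands at a barrier of 4.3 kcal/mol above the separated molecules, in electronic energy at ωB97M-V/def2-TZVP//B3LYP-D3(BJ)/def2-SVP in the gas phase. The blind forecast of 15.0 kcal/mol for the barrier in electronic energy above the separated molecules at ωB97M-V/def2-TZVP//B3LYP-D3(BJ)/def2-SVP in the gas phase turned out 10.7 kcal/mol too high.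

Now we walk along the kinds of energy. Zero-point energy comes in with a barrier of 5.9 kcal/mol above the separated molecules, in electronic energy with zero-point energy at ωB97M-V/def2-TZVP//B3LYP-D3(BJ)/def2-SVP in the gas phase. For enthalpy we write a barrier of 5.3 kcal/mol above the separated molecules, in enthalpy at ωB97M-V/def2-TZVP//B3LYP-D3(BJ)/def2-SVP in the gas phase. The next line on the board holds a barrier of 19.5 kcal/mol above the separated molecules, in free energy (harmonic, 1 atm) at ωB97M-V/def2-TZVP//B3LYP-D3(BJ)/def2-SVP in the gas phase. The barrier, counted from the separated molecules, rises by 15.2 kcal/mol when free energy (harmonic, 1 atm) takes the place of electronic energy at B3LYP-D3(BJ)/def2-SVP in the gas phase. Treating the low modes after Grimme, we write a barrier of 19.7 kcal/mol above the separated molecules, in free energy (low modes after Grimme, 1 atm) at ωB97M-V/def2-TZVP//B3LYP-D3(BJ)/def2-SVP in the gas phase.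

The standard state names the reference of a free energy: dissolved molecules are referred to a fixed concentration of each species, and a gas to a fixed pressure. The harmonic treatment then shows a barrier of 17.6 kcal/mol above the separated molecules, in free energy (harmonic, 1 M) at ωB97M-V/def2-TZVP//B3LYP-D3(BJ)/def2-SVP in the gas phase. With the Grimme treatment we reach a barrier of 17.8 kcal/mol above the separated molecules, in free energy (low modes after Grimme, 1 M) at ωB97M-V/def2-TZVP//B3LYP-D3(BJ)/def2-SVP in the gas phase.

Where does the step lead? The calculation shows a reaction energy that comes to -34.2 kcal/mol between the minima at the two ends of the path, in electronic energy at B3LYP-D3(BJ)/def2-SVP in the gas phase. The path has a reaction energy that comes to -38.9 kcal/mol between the minima at the two ends of the path, in electronic energy at ωB97M-V/def2-TZVP//B3LYP-D3(BJ)/def2-SVP in the gas phase. The two sides show a reaction energy that comes to -48.2 kcal/mol between the separate, relaxed molecules of the two sides, in electronic energy at ωB97M-V/def2-TZVP//B3LYP-D3(BJ)/def2-SVP in the gas phase. The blind forecast of -32.0 kcal/mol for the reaction energy in electronic energy between the separate, relaxed molecules of the two sides at ωB97M-V/def2-TZVP//B3LYP-D3(BJ)/def2-SVP in the gas phase turned out 16.2 kcal/mol too high.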